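In `C[C:2](C)([CH:7]=O)/[C:4](N)=[CH:9]/N>>C[C:2]1(C)[CH:9](N)[C:4]1(N)[CH:7]=O` you have two bonds to make, C2-C9 and C4-C7, and one to break, C2-C7. Steps of two public data sets, computed anew, with the same pattern of forming, breaking and order-changing bonds between the same elements make up its class.

What are you looking at on the left? An open chain of carbons with one double bond, the one between C4 and C9, and no ring anywhere. Take the reacting atoms in turn. C2 is a quaternary carbon: it carries two methyl groups, the formyl carbon C7, and C4. C4 is bonded to C2 and C9, and it carries one amino group. C9, the other end of the double bond, carries one hydrogen and a second amino group. C7 is the carbon of the formyl group, with its oxygen and its hydrogen, and C2 is the one carbon it is bonded to.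

Now, what does the step do to these atoms? The formyl group changes its carbon neighbour: C2-C7 breaks and C4-C7 forms. C2 has lost a neighbour, so which atom takes that place? C9 does: C2-C9 forms. And the double bond? C4-C9 drops to a single bond. Note what stays: C2 and C4 remain bonded to each other, and the oxygen keeps its double bond to C7. No atom is gained or lost, so you are looking at two isomers.

What is new on the right, then? `C[C:2]1(C)[CH:9](N)[C:4]1(N)[CH:7]=O` is a cyclopropane: C2, C4 and C9 make up a three-membered ring. Outside that ring, C2 bears the two methyl groups, C4 bears the amino group and the formyl group, and C9 bears the hydrogen and the amino group.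

Electronic energies in the gas phase, barriers from the minimum at the reactant end of the path; both levels on geometries from B3LYP-D3(BJ)/def2-SVP. The barrier of this step: 56.5 kcal/mol at M06-2X/def2-TZVP; 56.8 kcal/mol at ωB97M-V/def2-TZVP; the move, +0.3 kcal/mol. Of its class 256 steps are computed alike: for them that move has a median of +0.8 kcal/mol, and eight of ten lie between -0.4 kcal/mol and +2.1 kcal/mol: this step lies inside that span. Add the class's median to a barrier at M06-2X/def2-TZVP: in eight of ten or more of these steps the sum lay within 1.3 kcal/mol of the barrier at ωB97M-V/def2-TZVP; on a next step of the class allow for as much. On this step itself 56.5 kcal/mol with the median added gives 57.3 kcal/mol, 0.5 kcal/mol from the 56.8 kcal/mol at ωB97M-V/def2-TZVP: within that allowance; without the median added the miss is 0.3 kcal/mol; this step is one of the 256 steps counted.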